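`CC[CH2:4][C@@H:6](C=O)[O:3][C:5](SC)=[S:7]>>CC/[CH:4]=[CH:6]/C=O.CS[C:5](=[O:3])[SH:7]`

`CS[C:5](=[S:7])[O:3][C@@H:6](C=O)[CH2:4]c1ccco1>>CS[C:5]([SH:7])=[O:3].O=C/[CH:6]=[CH:4]/c1ccco1`

The two reactions shown share their class: either one, taken from left to right as drawn, is a Chugaev elimination.

The ethyl member has an ethyl group on C4 where the 2-furyl member has a 2-furyl group: that is the one change between the two structures. Each left-hand side is one molecule. C6 bears the formyl group and O3, and C4, bonded to C6, bears H4. O3 is bonded to C5, which carries a methylthio group and a double bond to S7. Each right-hand side is two molecules. One is an aldehyde with a double bond between C4 and C6, and the formyl group on C6. The other has C5 doubly bonded to O3 and singly bonded to the methylthio group and to S7, which now carries the former H4.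

The bond changes are shared by both members. S7-H4 forms. C4-H4 breaks, and C6-O3 breaks. C4-C6 rises to a double bond, O3-C5 rises to a double bond, and C5-S7 drops to a single bond.

The changed group sits directly on C4 on both sides, so it is on an atom whose bonds change. On the left-hand side that atom bears H4; on the right-hand side it is one end of the new double bond of the aldehyde.

Either member's reaction energy is a difference between the separate, relaxed molecules of the two sides: right-hand side less left-hand side; reaction energies are ranked with their signs, the more negative being the lower, and not ranked at 1.0 kcal/mol or less apart; gas phase and electronic energy are common to the four reaction energies; reactants and products keep the structures optimised at B3LYP-D3(BJ)/def2-SVP, at whichever level their energy is computed.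

Taken at B3LYP-D3(BJ)/def2-SVP, the reaction energy is 8.2 kcal/mol in the ethyl member's case and 4.5 kcal/mol in the 2-furyl member's; the 2-furyl member's reaction energy is the lower of the two, by 3.7 kcal/mol.

The ethyl member's reaction energy at B3LYP-D3(BJ)/def2-TZVP amounts to 2.1 kcal/mol, the 2-furyl member's to -2.0 kcal/mol: a difference of 4.1 kcal/mol, and the 2-furyl member lies lower.

Subtracting the ethyl member's reaction energy from the 2-furyl member's gives the energy of a formal exchange: the 2-furyl member's reaction forwards, the ethyl member's backwards.

Between B3LYP-D3(BJ)/def2-SVP and B3LYP-D3(BJ)/def2-TZVP the shifts in reaction energy are -6.1 kcal/mol for the ethyl member, -6.5 kcal/mol for the 2-furyl member: the difference goes from -3.7 kcal/mol to -4.1 kcal/mol, a change of 0.4 kcal/mol.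

Within the class (124 counted pairs from 141 reactions), 0.5 kcal/mol is the median size of a difference's change, 5.9 kcal/mol that of a reaction energy's shift; in eight pairs out of ten the change is 1.1 kcal/mol or less; a lower member is named at B3LYP-D3(BJ)/def2-SVP in 96 pairs; at B3LYP-D3(BJ)/def2-TZVP that member stays lower in 89, gives way in none, and the call is too close in 7; this pair was itself counted for the class.

For a pair of the class that was not counted, the difference at B3LYP-D3(BJ)/def2-TZVP can be put equal to the one at B3LYP-D3(BJ)/def2-SVP, a rule that is off by 1.1 kcal/mol or less eight times out of ten; in 89 of the 96 ranked pairs the lower member stays the same; single reaction energies are shifted at least twice as much, 5.9 kcal/mol against 0.5 kcal/mol in the median; whether either level is right in itself, these counts do not say.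

Carried over unchanged, this pair's difference would be off by 0.4 kcal/mol, within the 1.1 kcal/mol allowed; at B3LYP-D3(BJ)/def2-SVP as at B3LYP-D3(BJ)/def2-TZVP, the lower reaction energy belongs to the 2-furyl member.

How often such an estimate holds was counted on some computed cases of the class; for further cases it may hold less often.

With the geometries unchanged, a better level, ωB97M-V/def2-TZVP, gives reaction energies of +6.4 kcal/mol for the ethyl member and +5.5 kcal/mol for the 2-furyl member. By those values the two reaction energies are too close to rank. In electronic energy the step for the 2-furyl member is therefore uphill, not downhill.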